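The bonds to be made and broken are read off the labels of this reaction: `C[n:6]1[n:9][n:3][c:1](-c2ccc(-c3ccc(Cl)cc3)cc2)[n:4]1>>C[N-:6][N+:4]#[C:1]c1ccc(-c2ccc(Cl)cc2)cc1.[N:9]#[N:3]`. The step drawn here, read from left to right, is a loss of dinitrogen from a 2,5-disubstituted tetrazole to a nitrile imine. Two bonds have to break, C1-N3 and N6-N9, and no pair of atoms that stands apart in the reactant has to be joined. The reactant is a five-membered ring of four nitrogen atoms and one carbon atom, and going round it the atoms run C1, N3, N9, N6, N4 and back to C1. N6 carries a methyl group. C1 carries the aryl group, and N3, N9 and N4 bear nothing beyond their ring neighbours. The aryl group is a biphenyl: its near ring is joined to C1 and, para to that link, to a second benzene ring, which bears a chlorine atom para to the bond between the two rings. Neither that group nor the methyl group has a bond on the list of changes. N4 keeps both of its ring neighbours, C1 and N6. Cutting the ring at C1-N3 and at N6-N9 gives two fragments: a chain of C1, N4 and N6, and the pair N9 and N3. In dinitrogen, N9-N3 is drawn as a triple bond. In the nitrile imine, C1-N4 is drawn as a triple bond, with the aryl group on C1, a formal positive charge on N4, and the methyl group and a formal negative charge on N6. Gas phase, electronic energies, barriers from the reactant at its lowest located minimum; the geometries come from B3LYP-D3(BJ)/def2-SVP. This step's barrier is 44.0 kcal/mol at B3LYP-D3(BJ)/def2-SVP and 52.0 kcal/mol at ωB97M-V/def2-TZVP: it moves by +8.0 kcal/mol. Among the 125 steps of its class computed alike the median move is +7.9 kcal/mol; between +6.8 kcal/mol and +9.0 kcal/mol lie eight of ten: this step lies inside that span. What to allow for on a next step of this class computed alike: 1.1 kcal/mol around the barrier at B3LYP-D3(BJ)/def2-SVP with the class's median added, as in eight of ten or more of these steps. Held against this step: the sum, 51.9 kcal/mol, lies 0.1 kcal/mol from the barrier at ωB97M-V/def2-TZVP, 52.0 kcal/mol: inside the allowance.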